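`[Cl:1][C:7][Cl:6].[CH:5]#[CH:8]`

Dichlorocarbene, `[Cl:1][C:7][Cl:6]`, carries two chlorines, Cl1 and Cl6, on its divalent carbon C7, and it adds across the triple bond C5-C8 of an alkyne. In one member the alkyne is `[CH:5]#[CH:8]`, with hydrogen on both C5 and C8. In the other it is `[CH:5]#[C:8]C(C)(C)C`, with a tert-butyl group on C8 and hydrogen on C5. The one change sits on an atom that gains a bond. The bonds C7-C5 and C7-C8 form, a ring closes, and C5-C8 drops to a double bond.

From the structures one would expect dichlorocarbene to be an electrophile that draws on the pi bond of the alkyne through an empty orbital on C7. The forecaster reasoned that the barrier would respond mainly to how electron-rich that pi bond was. A tert-butyl group on C8 should raise the energy of the pi orbital and improve the match with the carbene. The group should also stabilise partial positive character on C8 if the bond to C5 ran ahead. Its size should exact only a small penalty, since the carbene could approach the C5 end. The forecaster concluded that the tert-butyl member would have the lower barrier and that a single alkyl group on an alkyne would be a mild perturbation.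

What follows is electronic energy at ωB97M-V/def2-TZVP on geometries from B3LYP-D3(BJ)/def2-SVP in the gas phase wherever nothing else is named, with each barrier counted from the separated molecules. On the direction of the effect, the blind forecast that the tert-butyl member would have the lower barrier holds: the barrier in electronic energy above the separated molecules at ωB97M-V/def2-TZVP//B3LYP-D3(BJ)/def2-SVP in the gas phase for the hydrogen member, 6.8 kcal/mol, is higher than that for the tert-butyl member, 2.2 kcal/mol. The blind forecast of 2.0 kcal/mol for the gap by which the tert-butyl member would lie below the other, both barriers taken in electronic energy above the separated molecules at ωB97M-V/def2-TZVP//B3LYP-D3(BJ)/def2-SVP in the gas phase, came out 2.6 kcal/mol too small. In the calculation, the barrier in electronic energy above the separated molecules at ωB97M-V/def2-TZVP//B3LYP-D3(BJ)/def2-SVP in the gas phase of the tert-butyl member lies 4.6 kcal/mol below that of the hydrogen member.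

The transition states come next, and bond orders are Wiberg bond orders in the IAO basis and charges are IAO charges, at B3LYP-D3(BJ)/def2-SVP. The transition state is early in both members. The bond to ask about next is C7-C8, the one that closes onto the substituted atom. C7-C8 and C7-C5 are about equally far along at the transition state of the tert-butyl member. For the evenness of the bond changes, the hydrogen member shows a synchronicity of 0.92 at the transition state of the hydrogen member, and the tert-butyl member shows a synchronicity of 0.97 at the transition state of the tert-butyl member. The two members are about the same in the mean share of their change in bond order that the two forming bonds have made and the charge on C7, all at the transition state.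

The step ends in the closed ring, and the reaction energy in electronic energy between the separate, relaxed molecules of the two sides at ωB97M-V/def2-TZVP//B3LYP-D3(BJ)/def2-SVP in the gas phase for the tert-butyl member, -68.4 kcal/mol, is lower than that for the hydrogen member, -64.9 kcal/mol. Attention then returns to the two alkyne carbons. At C8, the atom that bears the change, the charge on C8 at the transition state of the hydrogen member, -0.16 e, is more negative than that at the transition state of the tert-butyl member, 0.04 e. C5 carries hydrogen in both members, and the charge on C5 at the transition state of the tert-butyl member, -0.20 e, is more negative than that at the transition state of the hydrogen member, -0.13 e. Does the charge on C5 at the transition state go along with the barrier in this pair?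

In this pair the lower barrier in electronic energy above the separated molecules at ωB97M-V/def2-TZVP//B3LYP-D3(BJ)/def2-SVP in the gas phase goes with the more negative charge on C5 at the transition state.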